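Question: for the step `[H]/[N:8]=[C:6]1\[O:7][C:10](=[O:2])[CH:9]=[CH:5]1>>[O:2]1[C:10](=[O:7])[C@@H:9]1[CH:5]=[C:6]=[NH:8]`, how high is the barrier at each of three levels of theory, and by what amount does it move when the level is changed?

At the saddle point the reacting atoms form a ring of six: O2, C10, O7, C6, C5 and C9. The reactant `[H]/[N:8]=[C:6]1/[CH:5]=[CH:9][C:10](=[O:2])[O:7]1` is a five-membered ring in which O7 links C6 and C10. C6 carries the exocyclic imine nitrogen N8, and C10 carries the carbonyl oxygen O2. C5 and C9 are joined by the ring double bond. In the product `[NH:8]=[C:6]=[CH:5][C@@H:9]1[O:2][C:10]1=[O:7]` a three-membered ring of O2, C10 and C9 has appeared, and C9 bears an open chain made of C5, C6 and N8.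

Reading the two structures against each other gives the bond changes. C6-O7 breaks, which opens the five-membered ring. C9-O2 forms, which closes the three-membered one. C5-C9 drops to a single bond, and C6-C5 rises to a double bond. At the carboxyl carbon the two oxygens exchange roles: C10-O7 rises to a double bond, and C10-O2 drops to a single bond.

Two things are open. How high is the saddle point above the reactant? What does the product end of the path cost?

One convention comes ahead of the energies: the level is B3LYP-D3(BJ)/def2-SVP in the gas phase and the energies are given in electronic energy, unless something else is named; a barrier is counted from the minimum at the reactant end of the path. For the climb the calculation gives the following result: with the saddle point and the minima on both sides kept as optimised at B3LYP-D3(BJ)/def2-SVP, the barrier in electronic energy above the minimum at the reactant end of the path in the gas phase comes to 61.3 kcal/mol at M06-2X/def2-TZVP, 60.2 kcal/mol at ωB97M-V/def2-TZVP and 57.4 kcal/mol at B3LYP-D3(BJ)/def2-SVP.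

Now the other end of the path. For the geometry's own level the calculation gives a reaction energy of 52.2 kcal/mol in electronic energy between the minima at the two ends of the path at B3LYP-D3(BJ)/def2-SVP in the gas phase. The single points on the same structures give a reaction energy of 50.7 kcal/mol in electronic energy between the minima at the two ends of the path at M06-2X/def2-TZVP//B3LYP-D3(BJ)/def2-SVP in the gas phase. They also give a reaction energy of 51.4 kcal/mol in electronic energy between the minima at the two ends of the path at ωB97M-V/def2-TZVP//B3LYP-D3(BJ)/def2-SVP in the gas phase.

What remains is the movement of the barrier against the geometry's own level. According to the calculation, going from B3LYP-D3(BJ)/def2-SVP to M06-2X/def2-TZVP//B3LYP-D3(BJ)/def2-SVP, in electronic energy in the gas phase, raises the barrier, counted from the minimum at the reactant end of the path, by 3.9 kcal/mol. For the other functional, going from B3LYP-D3(BJ)/def2-SVP to ωB97M-V/def2-TZVP//B3LYP-D3(BJ)/def2-SVP, in electronic energy in the gas phase, raises the barrier, counted from the minimum at the reactant end of the path, by 2.8 kcal/mol.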